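Both paths you meet today start from one and the same molecule and break one and the same bond. Here is that molecule: `C[C@@H:4]1[C:9](=O)[CH:3]=[C:6]1c1ccoc1`. What do you find when you read it atom by atom? There is a four-membered ring of four carbons, and a furan ring hangs from it as a substituent. C9 is the carbonyl carbon, C4 carries the methyl group and a hydrogen, C3 carries a hydrogen, and C6 carries the furan ring. Going round the small ring you pass C4, C9, C3 and C6 and come back to C4, and the ring's double bond lies between C3 and C6.

Now the change as drawn: `C[C@@H:4]1[C:9](=O)[CH:3]=[C:6]1c1ccoc1>>C/[CH:4]=[C:6](\c1ccoc1)[CH:3]=[C:9]=O`. C9-C4 breaks and the small ring opens. C9-C3 rises to a double bond, and C9, which keeps its oxygen, becomes the centre of a ketene end. C3-C6 drops to a single bond. C6-C4 rises to a double bond. Here it is again for the other product: `C[C@@H:4]1[C:9](=O)[CH:3]=[C:6]1c1ccoc1>>C/[CH:4]=[C:6](/c1ccoc1)[CH:3]=[C:9]=O`.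

Where, then, is the fork? Compare the two drawings and you will find the same atoms joined in the same way, with the same bond broken. The fork lies in the name of the new alkene. C6-C4 has the methyl group at C4, and at C6 it has the furan ring and the ketene arm. Those groups can be arranged in two ways around that double bond. One path ends in the Z-alkene, `C/C=C(/C=C=O)c1ccoc1`, and the other ends in the E-alkene, `C/C=C(\C=C=O)c1ccoc1`.

That leaves several questions open, and you should hold back your answers for now. How high is the barrier on each path? Where along the path does each transition state stand? Do the two transition states differ in the C9-C4 distance, or in the charges on the two atoms of that bond? And do the two products differ in energy?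

Before any energy, here is how to read them: energies are given in electronic energy at ωB97M-V/def2-TZVP//B3LYP-D3(BJ)/def2-SVP in the gas phase, unless something else is named, and a barrier is counted from the reactant at its lowest located minimum. How high is each barrier, then? Going from the Z-alkene path to the E-alkene path raises the barrier in electronic energy above the reactant at its lowest located minimum at ωB97M-V/def2-TZVP//B3LYP-D3(BJ)/def2-SVP in the gas phase by 3.8 kcal/mol, from 28.4 kcal/mol to 32.2 kcal/mol. And the verdict on the fork: the Z-alkene path is favoured over the E-alkene path, of the paths computed.

Now step inside the transition states, and fix the vocabulary as you go: by bond order is meant the Wiberg bond order in the IAO basis, by charge the IAO charge, at B3LYP-D3(BJ)/def2-SVP. Where does the saddle point stand between reactant and product? The transition state is central in both paths. What about the breaking bond and the two atoms at its ends? The two paths are about the same in the C9-C4 distance, the charge on C9 and the charge on C4, all at the transition state.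

Turn now from the saddle point to the far end of each path. Do the Z-alkene and the E-alkene differ in energy? The reaction energy in electronic energy between the reactant and the product, each at its lowest located minimum at ωB97M-V/def2-TZVP//B3LYP-D3(BJ)/def2-SVP in the gas phase on the Z-alkene path, 2.8 kcal/mol, and that on the E-alkene path, 2.5 kcal/mol, are about the same.

One comparison remains, and it is yours to make. Take the two barriers at the level that produced the geometries, and set them beside the pair you already have: the barrier in electronic energy above the reactant at its lowest located minimum at B3LYP-D3(BJ)/def2-SVP in the gas phase on the E-alkene path, 29.3 kcal/mol, is higher than that on the Z-alkene path, 25.5 kcal/mol.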